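How high is the barrier of this step, and which number should I quote?

Let us read the drawing together: `c1(N)c(=O)n(C)nc(C2CCCC2)[c:3]1[CH:1]=[CH2:9].C[N:7]([CH2:4])C>>c1(nn(c(c(N)[c:3]1[CH:1][CH2:9][CH2:4][N:7](C)C)=O)C)C1CCCC1`. The substrate carries a vinyl group, made of C1 and C9. C1 is bonded to the ring carbon C3, and the two ring neighbours of C3 bear a cyclopentyl group and an amino group. C9 is the bare methylene end. The dimethylaminomethyl radical has its unpaired electron on C4, and C4 is bonded to N7, which bears two methyl groups. In the product the new bond C9-C4 stands, C9-C1 has dropped to a single bond, and the unpaired electron sits on C1.

In kind, the step is an attack of a carbon radical on the methylene carbon of a vinyl arene.

Before any numbers, consider what a forecaster made of these structures. The forecaster reasoned that the radical would be strongly nucleophilic through donation from the nitrogen lone pair. It judged the ring fairly electron-poor, so polar effects should help. Attack at the unsubstituted terminal carbon should be easy. The forecaster also reasoned that the ring neighbours would twist the vinyl group partly out of the ring plane. That twist should keep the barrier from being extremely low. Long-range attraction between the partners was thought to offset part of the intrinsic cost, and a small positive barrier was expected. For the overall energy, the forecaster pictured a carbon-carbon pi bond giving way to a stronger single bond. It reasoned that the stabilised alpha-amino radical would be lost and that delocalisation at C1 would be gained. The net step should release energy.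

Now we need a convention. Gas-phase electronic energy is meant, counted from the separate molecules, where nothing else is named. The source of energies and coordinates is OrbMol v2, a neural network potential.

The calculation places the saddle point at a 2.2 kcal/mol barrier, in electronic energy, above the separate molecules. The blind guess of 4.0 kcal/mol for the barrier in electronic energy above the isolated molecules lay 1.8 kcal/mol too high. The path was traced from a single initial conformer.

Next, the kind of energy. The treatment of low modes after Grimme gives each vibration an entropy between that of a harmonic oscillator and that of a free rotor, closer to the rotor the softer the vibration, while zero-point energy and enthalpy stay harmonic. The same saddle point also carries a 16.5 kcal/mol barrier, in free energy (Grimme's treatment of low modes, at 298 K and 1 atm), above the separate molecules. The barrier counted from the isolated molecules rises by 14.3 kcal/mol when free energy replaces electronic energy.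

Then there is the zero of the count. The two reactants can stand apart, or they can sit together as one pair at a minimum of their own. The electronic barrier is 5.4 kcal/mol higher from the complex of the two partners than from the separate molecules. The pair gives a 7.6 kcal/mol barrier, in electronic energy, above the partners' complex. Its free-energy counterpart is a 10.2 kcal/mol barrier, in free energy, above the two partners' complex.

Where does the step lead? The calculation reports a reaction energy of -20.2 kcal/mol, in electronic energy, between the two end minima (counted from the reactants' complex, not from the separated molecules). It also reports a reaction energy of -25.6 kcal/mol, in electronic energy, between the separate, relaxed molecules of the two sides. The blind forecast of -27.0 kcal/mol for the reaction energy in electronic energy between the isolated, relaxed molecules of both sides lay 1.4 kcal/mol too low. The potential approximates ωB97M-V/def2-TZVPD. To match DFT on similar steps, the energy of the separated reactants was raised by four tenths of a kcal/mol.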